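Notes on this step, starting from the drawing: `Fc1ccc([C:3]#[N+:2][CH2-:7])cc1.CCOC[C:6]#[CH:1]>>CCOC[C:6]1=[CH:1][CH2:7][N:2]=[C:3]1c1ccc(F)cc1`. In the left partner the fluorophenyl group sits directly on C3, N2 is the middle atom with the formal positive charge, and C7 is a methylene end with the formal negative charge. In the other partner C1 is the terminal alkyne carbon with its one hydrogen, and C6 carries the ethoxymethyl group. Two bonds form, C3-C6 and C7-C1. The carbon with the aryl group thus gets bonded to the carbon with the ethoxymethyl group, and the methylene carbon to the alkyne carbon that has the hydrogen. The drawn product holds a five-membered ring with one nitrogen in it, and its aryl and ethoxymethyl groups stand on neighbouring ring carbons. That ring has two double bonds, one carbon-nitrogen and one carbon-carbon.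

As drawn, from left to right, this step is a 1,3-dipolar cycloaddition of a nitrile ylide to an alkyne.

The saddle point and the minima on both sides were optimised at B3LYP-D3(BJ)/def2-SVP, the geometry's own level and the reference for these notes. B3LYP-D3(BJ)/6-31G(d) and ωB97M-V/def2-TZVP are single points on those same geometries. What happens to the barrier on going from the reference to each of the other two? How high is the saddle point at each level? How high is it counted from the complex of the two partners? And what does the reaction energy come to at each level? The level is B3LYP-D3(BJ)/def2-SVP in the gas phase, the energies are given in electronic energy and a barrier is counted from the separated molecules, unless something else is named.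

Shifts come before barriers, one level at a time. For the change of basis set alone, with B3LYP-D3(BJ)/def2-SVP as the reference, B3LYP-D3(BJ)/6-31G(d)//B3LYP-D3(BJ)/def2-SVP gives a barrier, counted from the separated molecules, that is 1.1 kcal/mol lower, in electronic energy in the gas phase. For the change of both functional and basis set, with B3LYP-D3(BJ)/def2-SVP as the reference, ωB97M-V/def2-TZVP//B3LYP-D3(BJ)/def2-SVP gives a barrier, counted from the separated molecules, that is 4.6 kcal/mol higher, in electronic energy in the gas phase.

Now the barriers themselves, opening with the reference and then keeping the same order of levels. The step has a barrier that comes to 1.5 kcal/mol in electronic energy above the separated molecules at B3LYP-D3(BJ)/def2-SVP in the gas phase. For the first single point it has a barrier that comes to 0.4 kcal/mol in electronic energy above the separated molecules at B3LYP-D3(BJ)/6-31G(d)//B3LYP-D3(BJ)/def2-SVP in the gas phase. For the second single point the calculation finds a barrier that comes to 6.1 kcal/mol in electronic energy above the separated molecules at ωB97M-V/def2-TZVP//B3LYP-D3(BJ)/def2-SVP in the gas phase.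

The first single point has a barrier that comes to 7.0 kcal/mol in electronic energy above the complex of the two partners at B3LYP-D3(BJ)/6-31G(d)//B3LYP-D3(BJ)/def2-SVP in the gas phase. The reference has a barrier that comes to 7.6 kcal/mol in electronic energy above the complex of the two partners at B3LYP-D3(BJ)/def2-SVP in the gas phase. Counted from the complex of the two partners the barrier in electronic energy at B3LYP-D3(BJ)/def2-SVP in the gas phase is 6.1 kcal/mol higher than counted from the separated molecules. The depth of the complex is no sharp number here: in a double-zeta basis close partners borrow each other's basis functions, and that lowers both the complex and the transition state by a few kcal/mol against the separated molecules.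

Last, the energy between the two ends of the step. The reference has a -95.4 kcal/mol reaction energy in electronic energy between the separate, relaxed molecules of the two sides at B3LYP-D3(BJ)/def2-SVP in the gas phase. The first single point has a -98.9 kcal/mol reaction energy in electronic energy between the separate, relaxed molecules of the two sides at B3LYP-D3(BJ)/6-31G(d)//B3LYP-D3(BJ)/def2-SVP in the gas phase. The second single point has a -97.2 kcal/mol reaction energy in electronic energy between the separate, relaxed molecules of the two sides at ωB97M-V/def2-TZVP//B3LYP-D3(BJ)/def2-SVP in the gas phase.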